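Which bonds have to be made and broken, and between which labelled atoms, when you read this step from left to right: `CCC[C@H:2]1[CH2:5][C@H:1]2[CH:8]=[CH:6][C@@H:7]1[CH:3]=[CH:9]2>>CCC[CH:2]=[CH2:5].[cH:1]1[cH:8][cH:6][cH:7][cH:3][cH:9]1`? As drawn, from left to right, this step is a retro-Diels-Alder loss of an alkene from a bicyclooctadiene to an arene. Start with the breaking. Two bonds have to break: C1-C5 breaks, and C7-C2 breaks. And the making? Between atoms that are apart on the left, no bond forms at all: every other change lies on a bond that is already drawn. Where do those two breaking bonds sit in the reactant? C1 and C7 are the bridgeheads, each carrying one hydrogen, and three two-carbon bridges join them. One bridge is C8-C6, drawn as a double bond, with C8 on C1 and C6 on C7. The second is C3-C9, also drawn as a double bond, with C9 on C1 and C3 on C7. The third bridge is saturated: C5 is a methylene carbon on C1, and C2, tied to C7, bears one hydrogen and the propyl group. That propyl group is the one substituent on the bicyclic frame, and it stands on a reacting atom. Three stereocentres are drawn, at C1, C7 and C2. What do you have on the right? The saturated bridge leaves as the alkene pentene: C2-C5 rises to a double bond, with C5 now a methylene end and C2 bearing its hydrogen and the propyl group. The other six carbons are a benzene ring, each with one hydrogen. In that ring C1-C8, C1-C9, C6-C7 and C7-C3 gain double-bond character, and C8-C6 and C3-C9, drawn as double bonds on the left, stand among its six ring bonds. Barriers from the reactant at its lowest located minimum, in electronic energy, in the gas phase, on geometries optimised at B3LYP-D3(BJ)/def2-SVP. -2.5 kcal/mol: by so much this step's barrier moves from B3LYP-D3(BJ)/def2-SVP, 28.2 kcal/mol, to B3LYP-D3(BJ)/def2-TZVP, 25.7 kcal/mol. Eight of ten of the 78 steps of its class computed alike show a move between -2.8 kcal/mol and -2.1 kcal/mol, with a median of -2.5 kcal/mol: this step lies inside that span. Add the class's median to a barrier at B3LYP-D3(BJ)/def2-SVP: in eight of ten or more of these steps the sum lay within 0.4 kcal/mol of the barrier at B3LYP-D3(BJ)/def2-TZVP; on a next step of the class allow for as much. Tried on this step: 25.7 kcal/mol expected, 25.7 kcal/mol found at B3LYP-D3(BJ)/def2-TZVP: off by 0.0 kcal/mol, inside the allowance. B3LYP-D3(BJ)/def2-TZVP puts this step's barrier too low: on the same geometries ωB97M-V/def2-TZVP gives 35.1 kcal/mol.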